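Read from left to right, `COC(=O)[c:8]1oc(=O)[cH:2][cH:7][cH:3]1.CC(=O)[C:9]#[CH:6]>>COC(=O)[C@:8]12OC(=O)[C@H:2]([CH:7]=[CH:3]1)[CH:6]=[C:9]2C(C)=O` asks for bonds to be made between labelled atoms. As drawn, from left to right, this step is a Diels-Alder reaction of a 2-pyrone with an alkyne. C2-C6 and C8-C9 are the two new bonds of the product, and no bond breaks as drawn. The molecule on the left is a methyl ester of a pyrone, built on a six-membered unsaturated lactone ring of five carbons and one oxygen. In this ring, the ring oxygen links the lactone carbonyl carbon to C8, and the lactone carbonyl carbon is bonded to C2, from which the chain runs through C7 and C3 back to C8. C8 carries the ester group and the ring oxygen, whereas C2 carries a hydrogen and the lactone carbonyl carbon. The partner is a terminal alkyne: C6 bears a hydrogen, C9 bears an acetyl group, and C6-C9 is the triple bond. The product is a bicyclic lactone with C8 and C2 as bridgeheads, joined by three bridges of two atoms each: the ring oxygen with the lactone carbonyl carbon, C3 with C7, and C9 with C6. C3-C8 drops to a single bond, C2-C7 drops to a single bond, and C7-C3 rises to a double bond. C6-C9 is a double bond in the product, with the acetyl group on C9, which is bonded to C8. C8 and C2 are both drawn as stereocentres in the product. All energies are electronic energies in the gas phase; a reaction energy is the difference between the separate, relaxed molecules of the two sides; the geometries come from B3LYP-D3(BJ)/def2-SVP and stay the same at both levels. This step's reaction energy reads -40.0 kcal/mol at B3LYP-D3(BJ)/def2-SVP and -42.2 kcal/mol at ωB97M-V/def2-TZVP; the shift is -2.2 kcal/mol. Among the 389 steps counted for this class, the median shift is -2.1 kcal/mol and eight of ten fall between -3.2 kcal/mol and -1.2 kcal/mol; this step, one of those counted, lies inside that span. For a further step in this class, the reaction energy at ωB97M-V/def2-TZVP is estimated as the one at B3LYP-D3(BJ)/def2-SVP less 2.1 kcal/mol, allowing 1.1 kcal/mol, that span's farthest reach from its median; the margin tells how well the one level can stand in for the other in this class, not how accurate either is. On this step: -40.0 kcal/mol less 2.1 kcal/mol gives -42.1 kcal/mol; the value computed at ωB97M-V/def2-TZVP is -42.2 kcal/mol, 0.1 kcal/mol away, inside the margin.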